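`[CH:8]#[N+:6][CH2-:4].c1cncc([C:5]#[CH:9])c1>>c1cncc([C:5]2=[CH:9][CH2:4][N:6]=[CH:8]2)c1`

`[CH:8]#[N+:6][CH2-:4].CC(C)(C)[C:5]#[CH:9]>>CC(C)(C)[C:5]1=[CH:9][CH2:4][N:6]=[CH:8]1`

The two reactions drawn here belong to one class: read from left to right, each is a 1,3-dipolar cycloaddition of a nitrile ylide to an alkyne.

Both the 3-pyridyl member and the tert-butyl member start from one and the same nitrile ylide, `[CH:8]#[N+:6][CH2-:4]`, a chain of three heavy atoms. C8, a terminal carbon with one hydrogen, is triply bonded to N6, which carries the positive charge as drawn, and N6 is singly bonded to the methylene carbon C4, which carries the negative charge. Each partner is a terminal alkyne, with C5 and C9 as its two triply bonded carbons and the hydrogen on C9. In both members two bonds form, C8-C5 and C4-C9, and none breaks as drawn. C5-C9, a triple bond in each alkyne, is a double bond in each product. The one group that is changed stands directly on C5, a reacting atom and an end of the new bond C8-C5. In the 3-pyridyl member, `[CH:9]#[C:5]c1cccnc1`, it is the 3-pyridyl group, a six-membered ring with one nitrogen. In the tert-butyl member, `[CH:9]#[C:5]C(C)(C)C`, it is the tert-butyl group, a carbon bearing three methyl groups. The products, `[CH:8]1=[N:6][CH2:4][CH:9]=[C:5]1c1cccnc1` and `CC(C)(C)[C:5]1=[CH:9][CH2:4][N:6]=[CH:8]1`, each hold a neutral five-membered ring of C5, C9, C4, N6 and C8, with a carbon-nitrogen double bond and with the methylene carbon C4 between C9 and N6.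

No lower barrier is named where the two lie within 1.0 kcal/mol; the barriers are given in electronic energy, all of them at B3LYP-D3(BJ)/def2-SVP; both members' barriers are counted from the separated molecules; both media use one set of geometries, optimised in the gas phase.

The barriers in the gas phase are 6.5 kcal/mol for the 3-pyridyl member and 7.2 kcal/mol for the tert-butyl member; at 0.7 kcal/mol apart the two are too close to call.

In a conductor-like polarizable continuum model of acetonitrile, the 3-pyridyl member has a barrier of 8.0 kcal/mol and the tert-butyl member one of 9.6 kcal/mol, a gap of 1.6 kcal/mol with the 3-pyridyl member as the lower.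

Going from the gas phase to the conductor-like model of acetonitrile, the barrier of the 3-pyridyl member moves by +1.5 kcal/mol, that of the tert-butyl member by +2.4 kcal/mol; taken as the tert-butyl member's barrier less the 3-pyridyl member's, the gap is +0.7 kcal/mol in the gas phase and +1.6 kcal/mol in the conductor-like model of acetonitrile, a move of 0.9 kcal/mol.

With 242 pairs of 245 reactions of this class counted, by size, the median move is 1.8 kcal/mol for a barrier and 0.4 kcal/mol for a gap, and eight gaps of ten move by 0.8 kcal/mol or less; taken over the 167 pairs whose gap is called in the gas phase: the same order in the conductor-like model of acetonitrile in 154, the other order in none, too close to call in 13; this pair is one of those counted.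

When a further pair of the class is taken up, the gap in the gas phase carries over to the conductor-like model of acetonitrile as it is, within 0.8 kcal/mol in eight cases of ten; against a gap's 0.4 kcal/mol, a barrier's own median move is 1.8 kcal/mol: twice as much or more; these numbers leave aside how near the continuum model comes to the truth.

Here the gap moves by 0.9 kcal/mol, which is beyond the allowance of 0.8 kcal/mol; the order of the two is too close to call in the gas phase and called in the conductor-like model of acetonitrile, with the 3-pyridyl member the lower.

How often such an estimate holds was counted on some computed cases of the class; for further cases it may hold less often.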